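In the reaction `N[CH:7]=[O:8].N#C[C:6]1([CH3:3])C[CH2:5]1>>N#C[C:6](C[CH2:5][CH:7](N)[OH:8])=[CH2:3]`, an amino group and a hydrogen sit on the carbonyl carbon C7 of formamide, and a cyano group and the methyl carbon C3 sit on C6 of the three-membered ring of the cyclopropane. Sorted by what happens to the bonds, this step stands with steps that start from two molecules, from a public data set, recomputed alike, in which likewise a carbon-carbon bond forms, a hydrogen-oxygen bond forms, a carbon-carbon bond breaks, a carbon-hydrogen bond breaks, a carbon-carbon single bond becomes a double bond and a carbon-oxygen double bond becomes a single bond. Of a structure only the changing bonds, and which of them have an atom in common, decide on membership; 10 non-hydrogen atoms is the largest member's size. The ring consists of C6, C5 and one further methylene group, and C5 is a methylene carbon too. Two bonds break: C5-C6, a bond of the ring, and C3-H3, one of the three carbon-hydrogen bonds of the methyl group. Two bonds form: C7-C5 joins the formamide carbon to the ring carbon C5, and O8-H3 places the methyl hydrogen on the carbonyl oxygen. C6-C3 rises to a double bond, and C7-O8 drops to a single bond. At the saddle point the reacting atoms C7, O8, H3, C3, C6 and C5 form a ring of six atoms. In the product the three-membered ring is gone: C3 is a terminal methylene carbon on the alkene carbon C6, and C7 bears the amino group, a hydroxyl group, a hydrogen and the chain carbon C5. Barriers from the separated molecules, in electronic energy, in the gas phase, on geometries optimised at B3LYP-D3(BJ)/def2-SVP. 68.5 kcal/mol at B3LYP/def2-SVP, 61.7 kcal/mol at B3LYP-D3(BJ)/def2-SVP: this step's barrier moves by -6.8 kcal/mol between the two. The 48 steps of its class computed alike show -7.3 kcal/mol in the median for that change, eight of ten between -8.4 kcal/mol and -6.2 kcal/mol: this step lies inside that span. A next step of this class computed alike: its barrier at B3LYP/def2-SVP plus the class's median, give or take 1.1 kcal/mol, is what to expect at B3LYP-D3(BJ)/def2-SVP: it held in eight of ten or more of these steps. Two distances for this step: 6.8 kcal/mol between its barriers at B3LYP/def2-SVP and at B3LYP-D3(BJ)/def2-SVP as they stand, 0.5 kcal/mol once the median is added (61.2 kcal/mol): the latter is within the allowance. This step is itself among the 48 steps counted.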